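Which bonds have to be made and which broken, by their atom labels, in `C[NH:1][CH:2](N)[CH:3](O)[CH:5]=[CH2:9]>>O/[CH:3]=[CH:5]/[CH3:9].C/[N:1]=[CH:2]\N`? In this step, as in every member of its class, a carbon-hydrogen bond forms, a carbon-carbon bond breaks, a hydrogen-nitrogen bond breaks, a carbon-carbon single bond becomes a double bond, a carbon-nitrogen single bond becomes a double bond and a carbon-carbon double bond becomes a single bond; the members are steps that start from one molecule, all from two public data sets and recomputed here. Membership goes by the changing bonds and by which of them share an atom, not by what else the molecule bears; the largest member has 10 non-hydrogen atoms.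

Start with C9-H1: that bond forms, and the hydrogen H1 is the one that N1 carries in the reactant, where N1-H1 breaks. C2-C3 breaks in the same step, and one chain becomes two molecules. What do you have at the start? One open-chain molecule, `[CH2:9]=[CH:5][CH:3](O)[CH:2](N)[NH:1]C`. N1 is an amine nitrogen bearing a methyl group, H1 and C2. C2 also bears an amino group and one hydrogen, which puts two nitrogens on that carbon. C3, its neighbour, bears a hydroxyl group and one hydrogen, and it links to a vinyl group in which C5 bears one hydrogen and C9 is the methylene end. Which atoms take part at the saddle point? N1, H1, C9, C5, C3 and C2 form a ring of six atoms there. And what is new at the end? C2-N1 rises to a double bond in the amidine `C/N=C\N`. C3-C5 rises to a double bond and C9-C5 drops to a single bond in the enol `[CH3:9]/[CH:5]=[CH:3]/O`, with the hydroxyl group on C3 and C9 now a methyl group.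

On geometries from B3LYP-D3(BJ)/def2-SVP throughout: electronic energies in the gas phase, with barriers from the minimum at the reactant end of the path. This step's barrier is 39.3 kcal/mol at M06-2X/def2-TZVP and 41.7 kcal/mol at ωB97M-V/def2-TZVP: it moves by +2.4 kcal/mol. Of its class 62 steps are computed alike: for them that move has a median of +1.4 kcal/mol, and eight of ten lie between -0.2 kcal/mol and +2.1 kcal/mol: this step lies over the upper end of that span. The class's median move, +1.4 kcal/mol, is smaller than the allowance, so it is the allowance that counts; for a next step computed alike expect the barrier at ωB97M-V/def2-TZVP within 1.6 kcal/mol of its barrier at M06-2X/def2-TZVP plus the class's median: the sum lay that near in eight of ten or more of the steps counted. Left as it stands, this step's 39.3 kcal/mol at M06-2X/def2-TZVP lies 2.4 kcal/mol from its barrier at ωB97M-V/def2-TZVP; adding the median gives 40.7 kcal/mol and leaves 1.0 kcal/mol: within the allowance; that allowance is the span's longer side from the median: a step can lie beyond the end nearer the median and within the allowance. This step is one of the 62 steps counted.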